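Which groups stand at the reacting atoms of `CO[C:6](=[O:4])[N-:9][N+:8]#[C:3]c1ncco1>>CO[c:6]1[o:4][c:3](-c2ncco2)[n:8][n:9]1`? C6 carries a methoxy group and the double-bonded oxygen O4, and it is bonded to N9. C3 carries an oxazole ring, joined through that ring's carbon between its nitrogen and its oxygen.

The step drawn here, read from left to right, is a ring closure of an N-acyl nitrile imine to a 1,3,4-oxadiazole.

The ring closes through the carbonyl oxygen of the alkoxycarbonyl group on nitrogen, not through that group's alkoxy oxygen.

What is the reactant? It is an open chain of five atoms, O4, C6, N9, N8 and C3, with O4 and C3 as its two ends. It bears two formal charges: N9 is negative and N8 is positive, and the molecule as a whole is uncharged. N8 is triply bonded to C3.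

What is the product? It is an uncharged five-membered ring, and neither nitrogen bears a formal charge any longer.

Which bonds change? C3-O4 forms and closes the chain. C6-O4 drops to a single bond. N9-C6 rises to a double bond. C3-N8, triple in the reactant, is a double bond in a drawing of the product with alternating bonds.

No structure was relaxed in a solvent model: each such model acts on the gas-phase geometries as they are; the zero of every barrier is the reactant at its lowest located minimum; the level is B3LYP-D3(BJ)/def2-SVP throughout, and the kind of energy is electronic.

The barrier of this step is 12.5 kcal/mol in the gas phase, 12.6 kcal/mol in a conductor-like polarizable continuum model of toluene: a change of +0.1 kcal/mol.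

In the class as counted, 134 steps, the shift of the barrier has +0.8 kcal/mol as its median and +0.3 kcal/mol to +1.0 kcal/mol as the span of eight in ten; this step, itself counted, lies below that span.

When a further step of the class is taken up, its barrier in the gas phase plus 0.8 kcal/mol stands for the one in the conductor-like model of toluene; the margin on that is 0.5 kcal/mol, the span's greatest distance from the median; that margin is on the change of medium alone; the margin of this class is larger than half of its median shift (0.5 kcal/mol against 0.8 kcal/mol): in eight of ten counted steps the barrier shifts the same way, by +0.3 kcal/mol at one end and +1.0 kcal/mol at the other.

For the step at hand, 12.5 kcal/mol plus 0.8 kcal/mol gives 13.3 kcal/mol; the barrier computed in the conductor-like model of toluene is 12.6 kcal/mol, so that 0.7 kcal/mol lies between the two, outside the margin; with nothing added the gap would be 0.1 kcal/mol: on this step the rule does worse than leaving the barrier as it is.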